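`C[C:1]#[N+:7][S-:3].COC(=O)[C:6](SC)=[CH2:9]>>COC(=O)[C@@:6]1(SC)[S:3][N:7]=[C:1](C)[CH2:9]1`

`N#CC[C:1]#[N+:7][S-:3].COC(=O)[C:6](SC)=[CH2:9]>>COC(=O)[C@:6]1(SC)[S:3][N:7]=[C:1](CC#N)[CH2:9]1`

The pair shown is made of two reactions of a single class: from left to right as drawn, a 1,3-dipolar cycloaddition of a nitrile sulfide to an alkene each time.

The one change from the methyl member to the cyanomethyl member is a cyano group in place of one hydrogen of the methyl group on C1. On the left-hand side of each reaction stand two molecules: the nitrile sulfide, a chain of C1, N7 and S3 with C1 triply bonded to N7, a formal plus charge on N7 and a formal minus charge on S3; and the alkene, whose C6 carries the ester group and the methylthio group and whose C9 is a methylene end. On the right-hand side stands one neutral molecule, with a five-membered ring of S3, N7, C1, C9 and C6. In both reactions the right-hand side has two bonds that the left-hand side lacks, C1-C9 and S3-C6. No bond is gone outright: C9-C6 drops to a single bond, and C1-N7 goes from triple to double. The changed group sits on C1, an atom whose bonds change, on both sides: on the left at the end of the nitrile sulfide, on the right on the ring carbon bonded to N7 and C9. In the cyanomethyl member one methylene carbon separates C1 from the cyano group.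

Reaction energies are ranked with their signs, the more negative being the lower, and not ranked at 1.0 kcal/mol or less apart; a reaction energy is, for both members, the difference between the separate, relaxed molecules of the two sides, left-hand side subtracted from right-hand side; the same structures, those optimised at B3LYP-D3(BJ)/def2-SVP, are used at both levels; what is compared throughout is the electronic reaction energy in the gas phase.

The methyl member has a reaction energy of -44.0 kcal/mol at M06-2X/def2-TZVP, the cyanomethyl member one of -51.8 kcal/mol: the cyanomethyl member is lower in reaction energy by 7.8 kcal/mol.

For the reaction energy at ωB97M-V/def2-TZVP the calculation returns -50.7 kcal/mol for the methyl member and -58.5 kcal/mol for the cyanomethyl member: a difference of 7.8 kcal/mol, and the cyanomethyl member lies lower.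

On paper, the cyanomethyl member's reaction forwards and the methyl member's backwards add up to an exchange, whose energy is the cyanomethyl member's reaction energy less the methyl member's.

From M06-2X/def2-TZVP to ωB97M-V/def2-TZVP, -6.7 kcal/mol is the shift of the methyl member's reaction energy and -6.7 kcal/mol that of the cyanomethyl member's; the difference is -7.8 kcal/mol both times: unchanged to the tenth.

For 1,131 pairs from 621 reactions of the class, the median sizes are 6.0 kcal/mol for the shift of a reaction energy and 0.4 kcal/mol for the change of a difference; in eight pairs out of ten the change stays at 0.8 kcal/mol or less; a lower member is named at M06-2X/def2-TZVP in 890 pairs; at ωB97M-V/def2-TZVP that member stays lower in 823, gives way in none, and the call is too close in 67; this pair is part of that count.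

If a further pair from the class is to be judged, no correction is applied: the difference at M06-2X/def2-TZVP is taken over at ωB97M-V/def2-TZVP, and eight times out of ten that misses by 0.8 kcal/mol or less; the ranking is kept in 823 of 890 ranked pairs; the 0.4 kcal/mol of a difference compares with 6.0 kcal/mol for a reaction energy on its own: at least double; the accuracy of either level is not what these counts test.

In this pair the difference is the same to the tenth at both settings, within the rule's 0.8 kcal/mol; at M06-2X/def2-TZVP as at ωB97M-V/def2-TZVP, the lower reaction energy belongs to the cyanomethyl member.

How often such an estimate holds was counted on some computed cases of the class; for further cases it may hold less often.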